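At the reactant end of the path, trust only what is drawn: `O=CC[C:1](CC=O)=[O+:3][O-:5].C[OH:9]>>C[O:9][C:1](CC=O)(CC=O)[O:3][OH:5]`. As drawn, from left to right, this step is a gas-phase addition of the O-H bond of a single water or alcohol molecule across a carbonyl oxide.

Look at the left side atom by atom. C1 carries two identical arms, each a methylene group ending in an aldehyde group, and it is double-bonded to O3. O3 bears a formal positive charge and is joined to O5, which bears a formal negative charge. In the second molecule, O9 holds a methyl group and H9. On the right side the formal charges are gone, C1 holds O9 and O3 as well as both arms, and the former H9 stands on O5. The arms and the methyl group appear unchanged on both sides.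

The bookkeeping is short. C1-O9 forms, O5-H9 forms and O9-H9 breaks: two bonds form and one breaks. C1-O3 drops to a single bond. A drawing fixes the two ends and leaves the stretch between them open. That stretch is what has to be questioned, atom by atom.

What follows is electronic energy at B3LYP-D3(BJ)/def2-SVP in the gas phase wherever nothing else is named, with each barrier counted from the complex of the two partners. Bond orders are Wiberg bond orders in the IAO basis.

Where does the transition state lie? The transition state lies at 29% of the stretch of the path in which the bonds change.

Where do C1, O5 and H9 stand at that point? 29% into the stretch of the path in which the bonds change, the electronic energy at B3LYP-D3(BJ)/def2-SVP in the gas phase stands at 9.1 kcal/mol above the complex of the two partners; C1-O9 is 2.03 Å long (bond order 0.32), O5-H9 is 1.39 Å long (0.32), O9-H9 is 1.10 Å long (0.56).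

What does it cost to reach that arrangement of C1, O5 and H9? The calculation gives a barrier in electronic energy above the complex of the two partners at B3LYP-D3(BJ)/def2-SVP in the gas phase that comes to 9.1 kcal/mol. Beside it stands a barrier in electronic energy above the complex of the two partners at ωB97M-V/def2-TZVP//B3LYP-D3(BJ)/def2-SVP in the gas phase that comes to 7.8 kcal/mol.

Has O5-H9 come further than O9-H9 at the transition state, or the reverse? O5-H9 and O9-H9 are about equally far along at the transition state.

Is that a coincidence of one point, or do O5-H9 and O9-H9 change together along the whole path, and not one after the other? Along the path O5-H9 and O9-H9 change together.

Where does each of the two reach the middle of its change? O5-H9 reaches half of its change at 37% of the stretch of the path in which the bonds change, and O9-H9 reaches half of its change at 37% of that stretch.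

And C1-O9, the new bond at C1? C1-O9 reaches half of its change at 39% of that stretch.

Past the transition state, what has become of C1-O9, O5-H9 and O9-H9? 95% into the stretch of the path in which the bonds change, the electronic energy at B3LYP-D3(BJ)/def2-SVP in the gas phase stands at 21.0 kcal/mol below the complex of the two partners; C1-O9 is 1.45 Å long (bond order 0.91), O5-H9 is 0.98 Å long (0.80), O9-H9 is 1.83 Å long (0.07). The point at 95% of that stretch is not the path's end: its energy stands 5.5 kcal/mol above the minimum at the product end of the path. The calculation arrives at a reaction energy of -26.5 kcal/mol in electronic energy between the minima at the two ends of the path at B3LYP-D3(BJ)/def2-SVP in the gas phase.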